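Which way round does this alkene add to this nitrone, and how high is each of the four barriers?

Let us begin with the two molecules as drawn, the nitrone `CC/[CH:6]=[N+:5](/C)[O-:9]` and the alkene `CC[C:2](C)=[CH2:7]`. In the nitrone, C6 carries an ethyl group and one hydrogen and is double-bonded to N5. N5 carries a methyl group and O9; it has the formal positive charge, and O9 has the negative one. In the alkene, C2 carries a methyl group and an ethyl group, and C7 is a bare methylene end. The unit C6, N5, O9 has two ends and the alkene has two ends, so they can pair in two ways.

One pairing is drawn here: `CC/[CH:6]=[N+:5](/C)[O-:9].CC[C:2](C)=[CH2:7]>>CC[C@@H:6]1[N:5](C)[O:9][C@:2](C)(CC)[CH2:7]1`. C6-C7 and O9-C2 form, so the substituted carbon C2 ends up bonded to oxygen. The other pairing is this one: `CC/[CH:6]=[N+:5](/C)[O-:9].CC[C:2](C)=[CH2:7]>>CC[C@H:6]1[N:5](C)[O:9][CH2:7][C@@:2]1(C)CC`. Here C6-C2 and O9-C7 form, so C2 ends up bonded to carbon. In either pairing C6-N5 and C7-C2 drop to single bonds, and the drawn product has a five-membered ring. Each pairing comes in an endo and an exo form, and that makes four paths: the endo substituted carbon at oxygen path, the exo substituted carbon at oxygen path, the endo substituted carbon at carbon path and the exo substituted carbon at carbon path.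

What would one expect from the structures alone? The forecaster reasoned that the regiochemistry would be decided mainly by which atom has to bond to the substituted carbon C2. It reasoned that the small O9 would reach C2 and that C6 would bond to the bare C7. It thought that C2 would tolerate developing positive character best, and that this would suit the oxygen end of the dipole. A bond between C6 and C2 would join two substituted carbons, and the forecaster judged that the two paths with this bond should have barriers above the other two. It thought that only the size of the groups would decide between endo and exo, and it expected that exo would lie below endo in each pairing. The barriers would then rise from exo at oxygen through endo at oxygen and exo at carbon to endo at carbon.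

Unless something else is named, barriers are counted from the separated molecules and given in electronic energy, in the gas phase, at ωB97M-V/def2-TZVP//B3LYP-D3(BJ)/def2-SVP. For the four paths, the blind forecast that the barriers would rise in the order the exo substituted carbon at oxygen path, the endo substituted carbon at oxygen path, the exo substituted carbon at carbon path and the endo substituted carbon at carbon path holds as far as the calculation tells them apart: in rising order of the barrier in electronic energy above the separated molecules at ωB97M-V/def2-TZVP//B3LYP-D3(BJ)/def2-SVP in the gas phase: the exo substituted carbon at oxygen path, 15.4 kcal/mol, and the endo substituted carbon at oxygen path, 15.5 kcal/mol, about the same; the endo substituted carbon at carbon path, 21.7 kcal/mol, and the exo substituted carbon at carbon path, 21.7 kcal/mol, about the same.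

Next come the transition states themselves. The charges are IAO charges and the bond orders are of Wiberg's kind, in the IAO basis, at B3LYP-D3(BJ)/def2-SVP. Take the oxygen pairing: C6-C7 has made 41% of its change in bond order at the transition state of the exo substituted carbon at oxygen path, and O9-C2 has made 33% of its change in bond order. For the endo member, C6-C7 has made 41% of its change in bond order at the transition state of the endo substituted carbon at oxygen path, and O9-C2 has made 33% of its change in bond order. Of this pairing, the transition state of the exo substituted carbon at oxygen path is early, and the transition state of the endo substituted carbon at oxygen path is early.

In the carbon pairing, C6-C2 has made 42% of its change in bond order at the transition state of the endo substituted carbon at carbon path, and O9-C7 has made 40% of its change in bond order. The exo member has its own figures: C6-C2 has made 42% of its change in bond order at the transition state of the exo substituted carbon at carbon path, and O9-C7 has made 40% of its change in bond order. Here at the transition state of the exo substituted carbon at carbon path, C6-C2 and O9-C7 are about equally far along. Of this pairing, the transition state of the endo substituted carbon at carbon path is central, and the transition state of the exo substituted carbon at carbon path is central.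

Now the energies of the paths, pair by pair. Within the oxygen pairing, the barrier in electronic energy above the separated molecules at ωB97M-V/def2-TZVP//B3LYP-D3(BJ)/def2-SVP in the gas phase of the endo substituted carbon at oxygen path and that of the exo substituted carbon at oxygen path lie 0.1 kcal/mol apart, which counts as about the same. The exo substituted carbon at oxygen path and the endo substituted carbon at oxygen path lie too close to name a winner. Across the fork, the barrier in electronic energy above the separated molecules at ωB97M-V/def2-TZVP//B3LYP-D3(BJ)/def2-SVP in the gas phase of the exo substituted carbon at oxygen path lies 6.3 kcal/mol below that of the endo substituted carbon at carbon path. Against the exo member of the carbon pairing, the barrier in electronic energy above the separated molecules at ωB97M-V/def2-TZVP//B3LYP-D3(BJ)/def2-SVP in the gas phase of the exo substituted carbon at oxygen path lies 6.3 kcal/mol below that of the exo substituted carbon at carbon path.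

What do the reacting atoms carry? Among those of the oxygen pairing, the calculation shows C6 with a charge of -0.02 e at the transition state of the exo substituted carbon at oxygen path, C7 with a charge of -0.34 e and C2 with a charge of 0.09 e. In the carbon pairing, the optimised structure has C6 with a charge of -0.04 e at the transition state of the endo substituted carbon at carbon path, C2 with a charge of -0.03 e and C7 with a charge of -0.22 e. For O9 itself, in rising order of the charge on O9 at the transition state: the endo substituted carbon at oxygen path, -0.47 e, and the exo substituted carbon at oxygen path, -0.47 e, about the same; the endo substituted carbon at carbon path, -0.43 e, and the exo substituted carbon at carbon path, -0.43 e, about the same.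

Does the charge on O9 go along with the barrier?

Among the four paths, in every pair that differs in both, the lower barrier in electronic energy above the separated molecules at ωB97M-V/def2-TZVP//B3LYP-D3(BJ)/def2-SVP in the gas phase goes with the more negative charge on O9 at the transition state.

Now the reaction energies: in rising order of the reaction energy in electronic energy between the separate, relaxed molecules of the two sides at ωB97M-V/def2-TZVP//B3LYP-D3(BJ)/def2-SVP in the gas phase: the exo substituted carbon at oxygen path, -33.1 kcal/mol, and the endo substituted carbon at oxygen path, -32.9 kcal/mol, about the same; the exo substituted carbon at carbon path, -28.2 kcal/mol, and the endo substituted carbon at carbon path, -27.5 kcal/mol, about the same.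

Does the reaction energy go along with the barrier?

Among the four paths, in every pair that differs in both, the lower barrier in electronic energy above the separated molecules at ωB97M-V/def2-TZVP//B3LYP-D3(BJ)/def2-SVP in the gas phase goes with the lower reaction energy between the separate, relaxed molecules of the two sides.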